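Every bond stays in place through the step treated here, and the start and the end of each molecule carry the same drawing: `OC[C:1]([N:4]1[CH2:3]CCc2c(ccc(N3C(O[C@@H](CNC(C)=O)C3)=O)c2)[CH2:2]1)=[O:5]`, case A, and `c1c(/C=N\NC(C2=NO[C@@H:7]3[C@H]2C[CH2:10][N:8]3[C:6]([c:11]2[cH:12]cc(Cl)cc2)=[O:9])=O)ccc(c1)Cl`, case B. Each shows a rotation around the carbon-nitrogen bond of a tertiary amide. In both drawings the carbonyl carbon is bonded to a ring nitrogen, and the other bonds of that nitrogen run to carbons of the same ring: C2 and C3 on N4, C7 and C10 on N8. Geometries and energies come from OrbMol v2, a neural network potential. The drawings part ways at the carbonyl carbon. C1 carries a methylene carbon bearing a hydroxyl group, whereas C6 carries C11, a member of a chlorophenyl ring, with C12 beside it. The ring carbons on nitrogen differ as well. In case A, C2 is a methylene carbon bonded to a fused benzene ring, and C3 is a methylene carbon at the end of a short methylene chain leading back to that benzene ring. In case B, C7 is a ring-fusion carbon also bonded to a ring oxygen, and C10 is a methylene carbon. Farther out, the benzene ring of case A is attached to the nitrogen of an oxazolidinone ring bearing an acetamidomethyl group, while the ring of N8 in case B is fused to an isoxazoline ring, whose carbonyl hydrazone side chain ends in another chlorophenyl ring. The zero is the starting minimum, with gas-phase electronic energy. The calculation yields an 18.6 kcal/mol barrier for case A and a barrier of 13.5 kcal/mol for case B. One starting conformer of each molecule was followed. Which ring carbon faces the carbonyl oxygen at each end of case A? In the starting form C3 of case A stands on the side of O5, and in the final form C2 does. How far does the axis stretch on the way up? At the top of the barrier C1-N4 of case A comes to 1.43 Å; it is 1.35 Å in the starting form and 1.35 Å in the final form. Counted from the start, the final form of case A is 1.0 kcal/mol higher. OrbMol v2 was trained to match ωB97M-V in def2-TZVPD. Case B, with its aromatic ring on the carbonyl carbon, offers further readings. In the starting form C10 of case B stands on the side of O9, and in the final form C7 does. The torsion angle O9-C6-N8-C10 of case B goes from about 0° in the starting form to 60° at the top of the barrier and to about 160° in the final form. The torsion angle O9-C6-N8-C7 of case B goes from about -160° in the starting form to -62° at the top of the barrier and to about -5° in the final form. At the top of the barrier both groups on N8 of case B lean toward O9, one on each face of the carbonyl plane. Does the nitrogen keep its geometry on the way up? The sum of the three bond angles at N8 of case B goes from 357° in the starting form to about 335° at the top of the barrier and to 358° in the final form. At the top of the barrier C6-N8 of case B comes to 1.44 Å; it is 1.38 Å in the starting form and 1.37 Å in the final form. At the top of the barrier C6-O9 of case B comes to 1.21 Å; it is 1.22 Å in the starting form and 1.22 Å in the final form. Does the aromatic ring stay still while the amide turns? The group joined through C6-C11 of case B turns as well. C6-C11 of case B is 1.50 Å in the starting form, 1.48 Å at the top of the barrier and 1.50 Å in the final form. The tilt about C6-C11, counted from flat, of case B reads about 5° at the top of the barrier, against about 45° in the starting form and about 45° in the final form. Each molecule has a single located saddle point here, and others may exist. The end of case B lies 1.1 kcal/mol above the start, and the profile contains a barrier of 12.4 kcal/mol for the way back of case B. Which of the two stands taller? From case B to case A the barrier goes up by 5.1 kcal/mol. The drawings differ in the ring around the nitrogen as well as in the group on the carbonyl carbon. These are different molecules, so a gap in barrier need not come from the axis alone.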